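The forecaster saw only the drawn structures, the list of bonds that change, the method and the medium; it saw no energy, no length and no bond order. The reactant `N/[N:4]=[N:7]/[CH2:8]O` is a chain of three nitrogen atoms that ends in a carbon atom, C8, which bears a hydroxyl group and the hydrogen H8. In the product `[NH2+]=[N:4][NH:7][CH-:8]O` the former H8 stands on N7, the nitrogen atom next to C8. The bond C8-H8 breaks and the bond N7-H8 forms. C8, H8 and N7 are the three reacting atoms, and they make up a ring of three atoms at the transition state. As drawn, the product carries a formal positive charge on the terminal nitrogen and a formal negative charge on C8, whereas the reactant is drawn without formal charges.

The forecaster reasoned that a hydrogen moving between two neighbouring atoms would have to bridge them in a tight triangular arrangement. It reasoned that the bond from carbon to hydrogen would have to be given up with almost no return from the new bond until the hydrogen came close to nitrogen. The forecaster judged that turning a neutral chain into a species drawn with separated charges would cost energy. The hydroxyl group and the amino group were expected to ease that cost, but the forecaster thought that neither would remove it. From the cost of the product it inferred that the transition state should lie toward the product side, and that the hydrogen should there stand closer to nitrogen than to carbon. The forecaster held that shifts of this kind would be among the hardest steps open to a closed-shell molecule, and that the cost of the product would push the barrier up further.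

The geometry comes before the energy. At the start of the path the calculation gives C8-H8 at 1.11 Å at the reactant end of the path. At the saddle point it gives 1.22 Å for N7-H8 and 1.54 Å for C8-H8 at the transition state, and the path closes with N7-H8 at 1.02 Å at the product end of the path. The motion across the saddle point has a single imaginary frequency of 1376i cm-1. Within that mode, N7-H8 makes up 54% of the stretching of the two forming and breaking bonds in the imaginary mode, and C8-H8 makes up 46% of the stretching of the two forming and breaking bonds in the imaginary mode. On the course of the path, the path has a single stage.

How far have the bonds changed at this point? For what follows, the charges are IAO charges and the bond orders are of Wiberg's kind, in the IAO basis. The calculation gives an N7-H8 bond order of 0.52 at the transition state and a C8-H8 bond order of 0.29. In terms of progress, N7-H8 has made 60% of its change in bond order, and C8-H8 has made 69% of its change in bond order. For the pair, the two forming and breaking bonds have made 64% of their change in bond order on average. The two neighbouring bonds of the chain take part as well: the calculation gives a C8-N7 bond order of 1.21 and an N4-N7 bond order of 1.40. As drawn, C8-N7 stays single, N4-N7 drops from double to single, and the bond between the terminal nitrogen and N4 rises from single to double. The migrating hydrogen carries 0.14 e on H8 at the reactant end of the path and 0.19 e on H8 at the transition state.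

The remaining question is how high the saddle point lies. On the convention: unless something else is named, an energy here is an electronic energy at B3LYP-D3(BJ)/def2-SVP in the gas phase, and a barrier is counted from the minimum at the reactant end of the path. The calculation gives a barrier of 62.7 kcal/mol in electronic energy above the minimum at the reactant end of the path at B3LYP-D3(BJ)/def2-SVP in the gas phase. The product end lies at a reaction energy of 31.9 kcal/mol in electronic energy between the minima at the two ends of the path at B3LYP-D3(BJ)/def2-SVP in the gas phase. With the two other functionals, on this one geometry the barrier in electronic energy above the minimum at the reactant end of the path in the gas phase comes to 66.2 kcal/mol at M06-2X/def2-TZVP, 66.2 kcal/mol at ωB97M-V/def2-TZVP and 62.7 kcal/mol at B3LYP-D3(BJ)/def2-SVP.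

The guesses can now be taken one by one. On the position of the saddle point along the path: the blind forecast that the transition state would be late holds: the transition state is late. On the forming bond: the blind forecast of 1.30 Å for N7-H8 at the transition state came out 0.08 Å too long, which counts as a hit. On the breaking bond: the forecast of 1.45 Å for C8-H8 came out 0.09 Å too short, which counts as a hit. On the energy: the blind forecast of 62.0 kcal/mol for the barrier in electronic energy above the minimum at the reactant end of the path at B3LYP-D3(BJ)/def2-SVP in the gas phase came out 0.7 kcal/mol too low, which counts as a hit.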